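I start with what sits on the reacting atoms. The reactant is `Clc1ccccc1[C@H:5]1C[CH:4]=[CH:8][CH:3]=[CH:2]1`. C5 is a saturated ring carbon. It carries H5 and the ortho-chlorophenyl group. Its ring neighbour C2 opens a diene that runs through C3 and C8 to C4. One methylene carbon joins C4 back to C5, so the ring has six members.

Now the change. H5-C5 breaks. H5-C4 forms. C5-C2 rises to a double bond, and C2-C3 drops to a single bond. C3-C8 rises to a double bond, and C8-C4 drops to a single bond. That leaves `Clc1ccccc1[C:5]1=[CH:2][CH:3]=[CH:8][CH2:4]C1`, with the aryl group on a diene carbon and C4 saturated.

What would one say without numbers? The forecaster reasoned that the ring keeps C5 and C4 apart beyond the ideal transfer distance. It reasoned that the ring would have to deform to bring them together, so the climb should exceed that of a five-membered diene. The aryl group was expected to help by delocalising the p character growing on C5. The ortho chlorine was expected to twist the aryl ring and blunt that help. For the reaction energy, the forecaster reasoned that the product joins the aryl ring to the diene in conjugation, so the product should be the stabler side, with the twist trimming the gain.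

I fix the convention: the level is ωB97M-V/def2-TZVP//B3LYP-D3(BJ)/def2-SVP in the gas phase and the energies are given in electronic energy, unless something else is named; a barrier is counted from the reactant at its lowest located minimum. For this hydrogen shift I get a barrier of 42.7 kcal/mol in electronic energy above the reactant at its lowest located minimum at ωB97M-V/def2-TZVP//B3LYP-D3(BJ)/def2-SVP in the gas phase. On the height of the climb, the blind forecast of 35.0 kcal/mol for the barrier in electronic energy above the reactant at its lowest located minimum at ωB97M-V/def2-TZVP//B3LYP-D3(BJ)/def2-SVP in the gas phase was 7.7 kcal/mol too low. The two sides differ by a -2.1 kcal/mol reaction energy in electronic energy between the separate, relaxed molecules of the two sides at ωB97M-V/def2-TZVP//B3LYP-D3(BJ)/def2-SVP in the gas phase. The blind forecast of -3.5 kcal/mol for the reaction energy in electronic energy between the separate, relaxed molecules of the two sides at ωB97M-V/def2-TZVP//B3LYP-D3(BJ)/def2-SVP in the gas phase was 1.4 kcal/mol too low, which counts as a hit.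

Next I keep the geometries and change the level: on the geometries optimised at B3LYP-D3(BJ)/def2-SVP, the saddle point's and those of the minima on both sides, the barrier in electronic energy above the reactant at its lowest located minimum in the gas phase comes to 40.7 kcal/mol at B3LYP-D3(BJ)/def2-SVP, 39.0 kcal/mol at PBE0-D3(BJ)/def2-TZVP, 42.8 kcal/mol at ωB97X-D/def2-SVP and 42.7 kcal/mol at ωB97M-V/def2-TZVP. One step away from the geometry's own level, going from B3LYP-D3(BJ)/def2-SVP to PBE0-D3(BJ)/def2-TZVP//B3LYP-D3(BJ)/def2-SVP, in electronic energy in the gas phase, lowers the barrier, counted from the reactant at its lowest located minimum, by 1.8 kcal/mol. The other step: going from B3LYP-D3(BJ)/def2-SVP to ωB97X-D/def2-SVP//B3LYP-D3(BJ)/def2-SVP, in electronic energy in the gas phase, raises the barrier, counted from the reactant at its lowest located minimum, by 2.1 kcal/mol.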